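How high is the barrier of the step `O=C1C[C@H]([OH:5])[C@H](CO)O1.CC(C)[C:1](=O)[n+:2]1ccc(N2CCCC2)cc1.CC(C)C(=O)[O-:7]>>CC(C)[C:1](=O)[O:5][C@H]1CC(=O)O[C@H]1CO.CC(C)C(=O)[OH:7].c1c[n:2]ccc1N1CCCC1`, and how long are H5-O7 and C1-N2 at its transition state?

The forecaster thought the isobutyryl pyrrolidinopyridinium would be a very strong electrophile with the isobutyrate acting as a general base. The forecaster saw the structures, the changing bonds, the method and the questions, but no number. It pictured the three partners sitting together as a tight ion pair. The forecaster reasoned that Coulomb attraction would stabilise this arrangement strongly in the gas phase. The barrier should therefore pay for separating the carboxylate charge from the ring and for bending the acyl group out of plane. The forecaster expected charge neutralisation to drive the reaction strongly downhill. From these costs and gains the forecaster inferred a figure for the barrier.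

For the transition state, the forecaster reasoned that the alcohol would become a good nucleophile only once its proton was largely handed to the carboxylate. It argued that the carboxylate should be a much stronger base in the gas phase. H5 should therefore sit mostly on O7. The forecaster thought the C1-N2 bond would be long and weak in the cation. It expected that bond to stretch moderately as the ring began to depart. The forecaster reasoned that an excellent leaving group would need no great stretch before the energy fell.

As drawn, the step is an acyl transfer from an acyl pyridinium ion to an alcohol, with a carboxylate taking the proton. The drawn structures call for O5-C1 and H5-O7 to form and for C1-N2 and O5-H5 to break. The drawn products show O5 bonded to C1 in the ester, the former H5 bonded to O7 in isobutyric acid, and N2 as the uncharged ring nitrogen of the pyrrolidinopyridine.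

Energies and geometries were computed with the neural network potential OrbMol v2. The potential was trained to match ωB97M-V/def2-TZVPD. A small network trained on similar steps at the potential's target DFT level corrected each electronic energy. Values are gas-phase electronic energy, counted from the path's first minimum; at the start of the path the molecules form one complex.

The height of the step comes out as an activation barrier of 11.9 kcal/mol. The blind guess of 13.0 kcal/mol for the barrier lay 1.1 kcal/mol too high. Across the step as a whole, the calculation gives an energy change of -11.1 kcal/mol from the first minimum to the last, the products lying together as one complex. The start is one located arrangement of the partners, in one conformer, which need not be the lowest.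

Now the geometry. The bond orders are of Wiberg's kind, by GFN2-xTB. For the ester bond, the optimised structures have O5-C1 at 1.93 Å at the saddle and O5-C1 at 1.37 Å at the path's product end. The same bond carries a bond order of 0.33 for O5-C1 in the transition structure. The hydroxyl bond of the substrate appears as O5-H5 at 1.00 Å in the path's first minimum and O5-H5 at 1.23 Å at the saddle. That bond also carries a bond order of 0.37 for O5-H5.

The carboxylate oxygen shows a bond order of 0.45 for H5-O7. On the same contact, the calculation places H5-O7 at 0.98 Å at the product end of the path and H5-O7 at 1.19 Å in the transition state. The forecast of 1.12 Å for H5-O7 ended up 0.07 Å too short.

The bond to the pyridine ring has a bond order of 0.83 for C1-N2. Its computed lengths come to C1-N2 at 1.46 Å at the reactant end and C1-N2 at 1.52 Å at the saddle point. The guess of 1.70 Å for C1-N2 ended up 0.18 Å too long. Zero-point energy is not part of the electronic energies, and a hydrogen moves in this step. The drawing leaves out a hydrogen bond from a hydroxyl hydrogen of the substrate that stays on its atom to O7, present at the start and at the transition state. The path ends with the pyridine off the carbon, and a shallow adduct in between cannot be ruled out at the reference level.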